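Question: how high is the barrier of the step `C[Si](C)(C)Oc1ccc(-[c:4]2[n:5][n:6][n:7](C)[n:2]2)o1>>C[Si](C)(C)Oc1ccc([C:4]#[N+:2][N-:7]C)o1.[N:6]#[N:5]`, and what does its transition state look like?

The forecaster could see the structures, the bonds that change, the level and the medium, and it could see no number of the calculation. As drawn, the ring of five atoms runs C4, N5, N6, N7, N2 and back to C4. N7 carries the methyl group, and C4 carries the furan ring with its trimethylsilyloxy group. As drawn, from left to right, this step is a loss of dinitrogen from a 2,5-disubstituted tetrazole to a nitrile imine. C4-N5 and N7-N6 break, N5 and N6 leave as dinitrogen, and C4, N2 and N7 stay behind in the nitrile imine.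

The forecaster reasoned that the step would be strongly uphill in enthalpy. It argued that the entropy of releasing a small gas molecule would be the main rescue. The forecaster thought that dinitrogen would be complete only at a late point of the path. The forecaster assumed that the furan substituent should trim the barrier slightly as a donor. The forecaster expected a late transition state because the step should be endothermic and the products should become favourable only after extensive bond rupture. Both breaking bonds should be stretched well beyond their ring values. The forecaster reasoned that N7-N6 should be somewhat longer than C4-N5 because dinitrogen should gain its triple bond character most directly from that side.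

Now the calculation. The path runs in one stage, and the saddle point has a single imaginary frequency of 434i cm-1. The path opens with C4-N5 at 1.36 Å at the reactant end of the path, and the optimised saddle point has C4-N5 at 1.80 Å at the transition state. The forecast of 1.95 Å for C4-N5 was 0.15 Å too long, which counts as a hit. For the nitrogen-nitrogen bond, the path opens with N7-N6 at 1.33 Å at the reactant end of the path, and the saddle point has N7-N6 at 2.06 Å at the transition state. The forecast of 2.05 Å for N7-N6 was 0.01 Å too short, which counts as a hit.

How far have the bonds come at the saddle point? The charges are IAO charges and the bond orders are of Wiberg's kind, in the IAO basis, at B3LYP-D3(BJ)/def2-SVP. The two breaking bonds stand at a bond order of 0.55 for C4-N5 at the transition state and a bond order of 0.39 for N7-N6. Within the two departing fragments, the computed orders are a bond order of 1.79 for C4-N2, a bond order of 2.45 for N6-N5 and a bond order of 1.41 for N2-N7. C4-N5 has made 59% of its change in bond order, and N7-N6 has made 70% of its change in bond order. The two breaking bonds have made 65% of their change in bond order on average, and the step shows a synchronicity of 0.91 at the transition state. The blind forecast that the transition state would be late holds: the saddle point is late.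

Charge comes next, on the methyl-bearing nitrogen. The path opens with a charge of 0.15 e on N7 at the reactant end of the path, and the saddle point has a charge of -0.15 e on N7 at the transition state.

Now the height of the climb. Unless something else is named, an energy here is a free energy (harmonic, 1 M) at ωB97M-V/def2-TZVP on geometries from B3LYP-D3(BJ)/def2-SVP in the gas phase, and a barrier is counted from the reactant at its lowest located minimum. The calculation places the two products at a reaction energy of 9.1 kcal/mol in free energy (harmonic, 1 M) between the separate, relaxed molecules of the two sides at ωB97M-V/def2-TZVP//B3LYP-D3(BJ)/def2-SVP in the gas phase. A continuum around the molecule enters through two cases. Going from the gas phase to the SMD (solvation model based on density) continuum model of toluene at B3LYP-D3(BJ)/def2-SVP, in electronic energy, raises the barrier, counted from the reactant at its lowest located minimum, by 2.5 kcal/mol. Going from the gas phase to the SMD (solvation model based on density) continuum model of acetonitrile at B3LYP-D3(BJ)/def2-SVP, in electronic energy, raises the barrier, counted from the reactant at its lowest located minimum, by 4.1 kcal/mol. The barrier itself comes from five methods on the same geometries. With the saddle point and the minima on both sides kept as optimised at B3LYP-D3(BJ)/def2-SVP, the barrier in free energy (harmonic, 1 M) above the reactant at its lowest located minimum in the gas phase comes to 38.5 kcal/mol at B3LYP-D3(BJ)/def2-SVP, 47.1 kcal/mol at PBE0-D3(BJ)/def2-SVP, 49.6 kcal/mol at ωB97X-D/def2-SVP, 46.1 kcal/mol at ωB97X-D/def2-TZVP and 45.8 kcal/mol at ωB97M-V/def2-TZVP. The blind forecast of 40.0 kcal/mol for the barrier in free energy (harmonic, 1 M) above the reactant at its lowest located minimum at ωB97M-V/def2-TZVP//B3LYP-D3(BJ)/def2-SVP in the gas phase was 5.8 kcal/mol too low.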